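`COc1ccc([C:5]2=[CH:4][C:9](=O)[C:1]2(C)C)cc1`

C1 is a saturated carbon that bears two methyl groups. C9, bonded to it, is the carbonyl carbon. C4 carries one hydrogen, and C5, double-bonded to C4 and single-bonded to C1, bears a para-methoxyphenyl group. The ring as drawn has four members. Drawn in full, the step is `COc1ccc([C:5]2=[CH:4][C:9](=O)[C:1]2(C)C)cc1>>COc1ccc([C:5]([CH:4]=[C:9]=O)=[C:1](C)C)cc1`. As drawn, from left to right, this step is an electrocyclic ring opening of a cyclobutenone to a vinylketene. Read from left to right, C9-C1 breaks, C4-C5 drops to a single bond, and both C9-C4 and C5-C1 rise to double bonds. On the right, C9 stands between the oxygen and C4 as the central carbon of the ketene, C1 keeps both methyl groups, and C5 keeps the aryl group.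

From these structures the forecaster reasoned that the substituents should lower the barrier relative to the parent ring. It argued that the two methyl groups on C1 should stabilize the developing positive character and the alkene carbon that C1 would become. It thought that the aryl group on C5 would enter conjugation with the new system. The forecaster argued that the para methoxy substituent should help polarize the breaking bond. The barrier was thought to lie somewhat below that of a plain cyclobutenone. The forecaster judged that the transition state would be central, with C9-C1 stretched and the ketene still incomplete. The forecaster pictured bond cleavage and the shifts of the double bonds running through a single saddle, so it expected a path in one stage.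

For the path itself, what follows is electronic energy at B3LYP-D3(BJ)/def2-SVP in the gas phase wherever nothing else is named, with each barrier counted from the minimum at the reactant end of the path. Charges are IAO charges and bond orders are Wiberg bond orders in the IAO basis. The bond to follow is C9-C1: 50% into the stretch of the path in which the bonds change, the electronic energy at B3LYP-D3(BJ)/def2-SVP in the gas phase stands at 28.2 kcal/mol above the minimum at the reactant end of the path; C9-C1 is 2.11 Å long (bond order 0.40). Where does the transition state lie? The transition state lies at 52% of the stretch of the path in which the bonds change. The blind forecast that the transition state would be central does not hold: judged by how far the bond changes have come, the transition state is late.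

How high is the climb? The calculation arrives at a 31.4 kcal/mol barrier in electronic energy above the minimum at the reactant end of the path at ωB97M-V/def2-TZVP//B3LYP-D3(BJ)/def2-SVP in the gas phase. The path's own profile has a 28.3 kcal/mol barrier in electronic energy above the minimum at the reactant end of the path at B3LYP-D3(BJ)/def2-SVP in the gas phase. The blind forecast of 27.0 kcal/mol for the barrier in electronic energy above the minimum at the reactant end of the path at B3LYP-D3(BJ)/def2-SVP in the gas phase came out 1.3 kcal/mol too low, which counts as a hit.

Next in view is C9-C1 again: 97% into the stretch of the path in which the bonds change, the electronic energy at B3LYP-D3(BJ)/def2-SVP in the gas phase stands at 20.1 kcal/mol above the minimum at the reactant end of the path; C9-C1 is 2.55 Å long (bond order 0.10). The point at 97% of that stretch is not the path's end: its energy stands 15.7 kcal/mol above the minimum at the product end of the path. The step has a reaction energy of 4.4 kcal/mol in electronic energy between the minima at the two ends of the path at B3LYP-D3(BJ)/def2-SVP in the gas phase. In how many stages do the bonds change? The blind forecast that the path would run in one stage holds: along the path the bonds change in one stage.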